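Start with the drawing: `O=[C:6]1[CH2:8][C@@H:3](c2cccc(C(F)(F)F)c2)[O:5]1`. The ring has four atoms, and it is a lactone. C3 bears a hydrogen and the aryl group, C8 is a methylene, C6 is the carbonyl carbon, and O5 is the ring oxygen between C6 and C3.

The step as drawn is `O=[C:6]1[CH2:8][C@@H:3](c2cccc(C(F)(F)F)c2)[O:5]1>>O=[C:6]=[O:5].FC(F)(F)c1cccc([CH:3]=[CH2:8])c1`. C8-C6 breaks and C3-O5 breaks. C8-C3 rises to a double bond and O5-C6 rises to a double bond, leaving carbon dioxide and a vinylarene.

The one change in this pair is the aryl group on C3, an atom that loses a bond. In one member that group is 3-(trifluoromethyl)phenyl, with the trifluoromethyl group meta to the ring carbon joined to C3. In the other, `O=C1C[C@H](c2ccncc2)O1`, it is 4-pyridyl, with the ring nitrogen para to that same ring carbon. Nothing else differs between the two drawings except the configuration at C3, which does not matter here, since either enantiomer of a given lactone gives the same energies.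

The forecaster pictured C3 as a carbon that would carry partial positive charge at the transition state. It reasoned that both aryl groups would pull electron density from C3. It reasoned that the meta trifluoromethyl group would act by induction alone. It reasoned that the para ring nitrogen would drain C3 by induction and by conjugation. The forecaster judged the para nitrogen to be the stronger deactivator toward cationic character. The forecaster expected the 3-(trifluoromethyl)phenyl lactone to have the lower barrier, and it guessed a size for the gap between the two members.

The level is ωB97M-V/def2-TZVP//B3LYP-D3(BJ)/def2-SVP in the gas phase and the energies are given in electronic energy, unless something else is named; a barrier is counted from the reactant at its lowest located minimum. The blind forecast that the 3-(trifluoromethyl)phenyl member would have the lower barrier holds: the barrier in electronic energy above the reactant at its lowest located minimum at ωB97M-V/def2-TZVP//B3LYP-D3(BJ)/def2-SVP in the gas phase for the 3-(trifluoromethyl)phenyl member, 40.4 kcal/mol, is lower than that for the 4-pyridyl member, 42.0 kcal/mol. As for the size of the gap, the blind forecast of 1.5 kcal/mol for the gap by which the 3-(trifluoromethyl)phenyl member would lie below the other, both barriers taken in electronic energy above the reactant at its lowest located minimum at ωB97M-V/def2-TZVP//B3LYP-D3(BJ)/def2-SVP in the gas phase, came out 0.1 kcal/mol too small, which counts as a hit. In the calculated energies, the barrier in electronic energy above the reactant at its lowest located minimum at ωB97M-V/def2-TZVP//B3LYP-D3(BJ)/def2-SVP in the gas phase of the 3-(trifluoromethyl)phenyl member lies 1.6 kcal/mol below that of the 4-pyridyl member.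

Now the transition state of each member. By bond order is meant the Wiberg bond order in the IAO basis, by charge the IAO charge, at B3LYP-D3(BJ)/def2-SVP. The changed group stands on C3, an atom of C3-O5. Take that bond, then C8-C6. C3-O5 is further along than C8-C6 at the transition state of the 3-(trifluoromethyl)phenyl member, and at the transition state of the 4-pyridyl member, C8-C6 is less advanced than C3-O5. Along the path as a whole, the transition state is central in both members.

Next, the two bonds and the four ring atoms, member beside member. The two members are about the same in the share of its change in bond order that C8-C6 has made, the share of its change in bond order that C3-O5 has made, the charge on C8, the charge on C3, the charge on O5 and the charge on C6, all at the transition state.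

Then the end of the step, with carbon dioxide and the vinylarene apart. There, the reaction energy in electronic energy between the separate, relaxed molecules of the two sides at ωB97M-V/def2-TZVP//B3LYP-D3(BJ)/def2-SVP in the gas phase for the 4-pyridyl member, -10.2 kcal/mol, and that for the 3-(trifluoromethyl)phenyl member, -10.1 kcal/mol, are about the same.

One further pair of barriers closes the comparison. The barrier in electronic energy above the reactant at its lowest located minimum at B3LYP-D3(BJ)/def2-SVP in the gas phase for the 3-(trifluoromethyl)phenyl member, 33.5 kcal/mol, is lower than that for the 4-pyridyl member, 35.2 kcal/mol.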